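Groups at the reacting atoms, read straight off the drawing: `O=[N+]([O-])c1cccc([C@:5]2(C(F)(F)F)[CH2:4][C:3](=O)[O:2]2)c1>>O=[C:3]=[O:2].O=[N+]([O-])c1cccc([C:5](C(F)(F)F)=[CH2:4])c1`. Left of the arrow stands one molecule, `O=[C:3]1[CH2:4][C@:5](c2cccc([N+](=O)[O-])c2)(C(F)(F)F)[O:2]1`, a beta-lactone, and its ring has four members: C5, C4, C3 and O2. Start with C5. It carries no hydrogen, and its four bonds go to O2, to C4, to the trifluoromethyl group and to an aryl ring. It is also drawn as a stereocentre. The aryl ring is a phenyl ring with a nitro group meta to the attachment point: one ring carbon lies between the carbon joined to C5 and the carbon bearing the nitro group. So the nitro group sits on no reacting atom. Next door, C4 is a plain methylene group with two hydrogens, bonded to C5 and C3. C3 is the carbonyl carbon of the lactone, with a double bond to an unlabelled oxygen outside the ring and single bonds to C4 and O2. O2 is the ring oxygen, bridging C3 and C5. Right of the arrow stand two molecules: `O=C=O`, which is carbon dioxide, and `C=C(c1cccc([N+](=O)[O-])c1)C(F)(F)F`, the alkene.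

As drawn, from left to right, this step is a loss of carbon dioxide from a beta-lactone ([2+2] cycloreversion to an alkene).

Now the bookkeeping, for my own later use. Of the four ring bonds, two break: C4-C3 and C5-O2. The other two stay and change character: C4-C5 rises to a double bond, and O2-C3 rises to a double bond. No pair of atoms that was unbonded in the lactone ends up bonded. C3 leaves with both of its oxygens, O2 and the carbonyl oxygen, and these two are drawn alike in the carbon dioxide. C4 ends as the methylene end of the alkene. C5 keeps the trifluoromethyl group and the aryl ring, and the stereocentre is gone. The nitro group is drawn the same on both sides. One molecule goes in, two come out, and no atom is added or lost.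

A bond's progress is the share made of its change in Wiberg bond order from end to end of the path; the energies, electronic, in the gas phase, at B3LYP-D3(BJ)/def2-SVP, count from the minimum at the reactant end of the path. 39.3 kcal/mol is the barrier, -15.4 kcal/mol the reaction energy. The saddle point has C4-C3 at 1.75 Å (bond order 0.59) and C5-O2 at 2.20 Å (bond order 0.17). 59%: so far, on the mean, the two breaking bonds have come at the saddle point; over 142 steps of the class, computed alike, the median is 59%, and the middle eight tenths run from 57% to 60%: this step lies at that median. These steps split at their median reaction energy, -14.7 kcal/mol: the more downhill half has its saddle points at a median of 59%, the other half at 59%: within a point of each other: in this class the two halves do not part; this step is of the more downhill half. Three classes computed alike, in the order of their median reaction energies, each with that median and with the median of how far the bonds have come at its saddle points: a 1,3-dipolar cycloaddition of a nitrile oxide to an alkene, 1,461 steps: -34.6 kcal/mol, 26%; this step's class, 142 steps: -14.7 kcal/mol, 59%; a [2+2] cycloreversion of a beta-lactone to a ketene and a carbonyl compound, 143 steps: +25.4 kcal/mol, 62%. Over the steps of this step's class the bond in C4-C3's place is the further along at the saddle point in 0 of every 100, the one in C5-O2's place in 98; in 2 the two are level or no call can be made; in this step C5-O2 is the further along. In this step's class the bonds have come within 2 points of the class's median in eight of ten or more of the steps: so much to allow for on a next step of the class. B3LYP-D3(BJ)/def2-SVP puts this step's barrier too low: on the same geometries ωB97M-V/def2-TZVP gives 47.0 kcal/mol. At ωB97M-V/def2-TZVP the median reaction energy for the 1,3-dipolar cycloaddition of a nitrile oxide to an alkene would be about -45 kcal/mol in place of -34.6 kcal/mol.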